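Look at the groups on and next to the reacting atoms in `CC[C:1](CCC#N)([CH2:7]C)[S@:4](C)=[O:8]>>CC/[C:1](CCC#N)=[CH:7]\C.C[S:4][OH:8]`. The step drawn here, read from left to right, is a sulfoxide syn elimination. What does C1 carry? Four groups: an ethyl group, a cyanoethyl chain, S4 and C7, and no hydrogen of its own. S4 bears a methyl group and the oxygen O8, drawn double to it. Beside C1, the carbon C7 bears a methyl group and two hydrogens, and one of those two, H7, is the reacting hydrogen. Where does H7 go? It goes to O8: H7-C7 breaks and H7-O8 forms. C1-S4 breaks in the same step, and the one molecule becomes two. New in `C/[CH:7]=[C:1](\CC)CCC#N` is C7-C1, which rises to a double bond; C1 now bears the ethyl group and the cyanoethyl chain beside that double bond, and C7 bears its methyl group and one hydrogen. The sulfur leaves as `C[S:4][OH:8]`, where S4 bears the methyl group and O8, and O8 bears the former H7; S4-O8 drops to a single bond. On geometries from B3LYP-D3(BJ)/def2-SVP throughout: electronic energies in the gas phase, with barriers from the reactant at its lowest located minimum. From B3LYP/def2-SVP to B3LYP-D3(BJ)/def2-SVP this step's barrier goes from 21.3 kcal/mol to 21.8 kcal/mol: by +0.5 kcal/mol. In its class 121 steps are computed alike, median move +1.0 kcal/mol; between +0.1 kcal/mol and +2.1 kcal/mol fall eight of ten moves: this step lies inside that span. Here the allowance outweighs the class's median move, +1.0 kcal/mol; take the barrier at B3LYP/def2-SVP of a next step computed alike and add the median of its class; the barrier at B3LYP-D3(BJ)/def2-SVP should lie within 1.1 kcal/mol of that: in eight of ten cases or more a counted step stayed within the allowance. With nothing added this step's barriers at B3LYP/def2-SVP and at B3LYP-D3(BJ)/def2-SVP lie 0.5 kcal/mol apart; the sum with the median is 22.3 kcal/mol, 0.5 kcal/mol the distance left: within the allowance. This step is not among the 121 steps counted. On the same geometries the more reliable ωB97M-V/def2-TZVP gives this step a barrier of 34.5 kcal/mol.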